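In the case discussed here, the forecaster had the drawn structures, the bonds that change, the level of theory, the medium and the question. It had no energy, length, bond order or orbital from the calculation. The step it faced is `C/[N+:1]([CH2-:3])=[CH:4]/C.C[Se][CH:6]=[CH2:9]>>C[Se][C@@H:6]1[C@@H:4](C)[N:1](C)[CH2:3][CH2:9]1`. The step drawn here, read from left to right, is a 1,3-dipolar cycloaddition of an azomethine ylide to an alkene. Partner A is `[CH2-:3]/[N+:1](C)=[CH:4]\C`, which bears N1, C3 and C4, and partner B is `[CH2:9]=[CH:6][Se]C`, which bears C6 and C9.

The drawing itself settles a good deal. N1 carries a methyl group and is joined to C3 and C4. C3 is a bare methylene end, and C4 bears a methyl group. C6 bears the methylseleno group, and C9 is a bare methylene end. Two bonds form, C4-C6 and C3-C9, and they close a five-membered ring of N1, C3, C9, C6 and C4. C4-N1 and C6-C9 are drawn double on the left, and each drops to a single bond.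

The drawing says nothing about energies, so the forecaster had to reason from the structures alone. The forecaster reasoned that the filled orbital of partner A would feed the empty orbital of partner B. It judged the selenium to be soft and polarizable, and it concluded that the alkene would be only mildly activated. From this the forecaster guessed a single figure for the barrier. For the geometry, the forecaster expected C3-C9 to be the shorter forming bond. It reasoned that the two bare ends would reach each other readily. The substituted pair of C4 and C6 should stay further apart. The forecaster judged the step to be strongly exothermic, and it concluded that the transition state would be early. Both new bonds should still be long at that point.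

Now the computed path, which is the endo one, with the methylseleno group as the reference group. The calculation locates a saddle point with a single imaginary frequency of 246i cm-1. The path runs in two stages through a single transition state, with no minimum between them. In that mode, C4-C6 makes up 38% of the stretching of the two forming bonds in the imaginary mode, and C3-C9 makes up 62% of the stretching of the two forming bonds in the imaginary mode.

The distances come next, one forming bond at a time. The optimised structure has a C4-C6 distance of 2.54 Å at the transition state. The forecast of 2.50 Å for C4-C6 came out 0.04 Å too short, which counts as a hit. The second forming bond stands at a C3-C9 distance of 2.45 Å. The forecast of 2.22 Å for C3-C9 came out 0.23 Å too short. For scale, the product end of the path has a C4-C6 distance of 1.57 Å at the product end of the path and a C3-C9 distance of 1.54 Å.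

The height of the saddle point is the next matter. Unless the sentence names something else, read every energy as electronic energy at ωB97M-V/def2-TZVP on geometries from B3LYP-D3(BJ)/def2-SVP in the gas phase and every barrier as measured from the separated molecules. The calculation gives a barrier of 2.7 kcal/mol above the complex of the two partners, in electronic energy at ωB97M-V/def2-TZVP//B3LYP-D3(BJ)/def2-SVP in the gas phase. The figure for the same saddle point is a barrier of -1.3 kcal/mol above the separated molecules, in electronic energy at ωB97M-V/def2-TZVP//B3LYP-D3(BJ)/def2-SVP in the gas phase. The blind forecast of 8.0 kcal/mol for the barrier in electronic energy above the separated molecules at ωB97M-V/def2-TZVP//B3LYP-D3(BJ)/def2-SVP in the gas phase came out 9.3 kcal/mol too high. The separated molecules first bind to a complex that lies 4.0 kcal/mol below them; the saddle point lies above that complex and below the separated molecules: hence the minus sign.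

The step as a whole comes with a reaction energy of -71.7 kcal/mol between the separate, relaxed molecules of the two sides, in electronic energy at ωB97M-V/def2-TZVP//B3LYP-D3(BJ)/def2-SVP in the gas phase. What does it cost to bring the two partners into their shapes at the saddle point? The electronic distortion energy of partner A at B3LYP-D3(BJ)/def2-SVP in the gas phase, 6.7 kcal/mol, and that of partner B, 7.2 kcal/mol, are about the same. Set against these stands an electronic interaction energy of -18.4 kcal/mol between the two distorted partners at the transition state at B3LYP-D3(BJ)/def2-SVP in the gas phase.

There remains the question of how far the bonding has moved at the saddle point. Charges are IAO charges and bond orders are Wiberg bond orders in the IAO basis, at B3LYP-D3(BJ)/def2-SVP. The forming bonds appear as C4-C6 with a bond order of 0.22 at the transition state and C3-C9 with a bond order of 0.27. The bonds inside the partners appear as C4-N1 with a bond order of 1.34, C6-C9 with a bond order of 1.68 and C3-N1 with a bond order of 1.32. In terms of progress, C4-C6 has made 18% of its change in bond order, and C3-C9 has made 21% of its change in bond order. The two forming bonds have made 19% of their change in bond order on average, with a synchronicity of 0.90 at the transition state. C3-C9 and C4-C6 are about equally far along at the transition state. The blind forecast that the transition state would be early holds: the saddle point is early.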